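Start with what flanks the bond between the rings in this drawing: `c1cc2[c:4]([c:6](-[c:8]3[c:9]([CH:7]4CC4)nc(n[c:2]3[NH2:1])N)[cH:5][nH]2)[cH:3]c1` Around C8-C6, C4 belongs to a fused ring, C5 bears a hydrogen, C2 bears an amino group and C9 bears a branched alkyl carbon. The moving part is C8-C6, which ties C8 of the six-membered pyrimidine to C6 of the five-membered ring of the indole. The step is a rotation around the bond between two aromatic rings, by way of the flat form. Going through the plane brings C2 past C5 and C9 past C4. A neural network potential named OrbMol v2 gave the structures and energies.

The forecaster saw C8 hemmed in by the amino group on C2 and the cyclopropyl group on C9, while on the indole side C5 held only the small H5 and the ring-fusion carbon C4 sent H3 toward the pyrimidine. From that picture the forecaster placed the start near perpendicular, though tilted a little, as an amino hydrogen could lean toward the electron-rich indole face and the tilt also eased contact with the cyclopropyl group. In the flat form, the amino group facing H5 looked mild, as the five-membered ring splayed its substituents away and the amino group could bend. The costly contact looked like the cyclopropyl group against H3, the larger neighbour meeting the more intrusive partner, which made it the worse of the possible pairings. The forecaster then let the cyclopropyl group turn H7 toward H3 to avoid carbon running into hydrogen, and mistook this for giving up some conjugation, though with H7 in the pyrimidine plane the group is in a bisected conformation, which conjugates best. The bond between the rings was expected to stretch, both rings to buckle and the substituents to splay outward, relieving part of the strain. Conjugation gained in the flat form seemed poor compensation, and the forecaster settled on a substantial barrier, approaching slow rotation.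

On to the calculation. The potential imitates ωB97M-V/def2-TZVPD. First the geometry of the turn. The twist of one ring against the other moves from about 65° through 12° at the transition state to about 70°. The guess for the twist at the start, 78°, lay about 13° too wide. Next the energies. Values are gas-phase electronic energy, counted from the first minimum. The end minus the start comes to 0.1 kcal/mol, and the two count as level. The climb between them takes a barrier of 20.4 kcal/mol. A single starting conformer stands behind the barrier. The guess of 18.0 kcal/mol for the barrier was 2.4 kcal/mol too low.

Labels to keep handy: H1 sits on the amino nitrogen at C2, H5 on C5, H7 on the cyclopropyl carbon attached to C9, and H3 on the benzo carbon attached to C4. At the saddle point, where C2 meets C5, H1···H5 is down to 2.08 Å. Where C9 passes C4, H7···H3 closes to 1.80 Å in the transition state. The dihedral angle C2-C8-C6-C4 measures 174° in the transition state. Then the hinge itself. C8-C6 stands at 1.50 Å in the transition state, against 1.48 Å before the turn and 1.48 Å after the turn. The angle C8-C6-C4 reads 135° in the transition state, against 126° before the turn and 126° after the turn. One limit to write down. Only this passage was computed, not the one that brings C2 past C4.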